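The forecaster could see the structures, the two bonds that change, the level and the medium, and it could see no number from the calculation.

The reaction as drawn is `N(c1c(OC)nc(CO)[c:5](n1)[Cl:4])S(=O)(=O)c1c(Cl)c(ccc1)Cl.C[NH:8]C>>C[NH+:8](C)[c:5]1c(CO)nc(c(NS(c2c(c(Cl)ccc2)Cl)(=O)=O)n1)OC.[Cl-:4]`. In kind, the step is an attack by a neutral amine on a heteroaryl carbon that bears chlorine. C5 belongs to a six-membered ring with two ring nitrogens, and it carries Cl4. The same ring carries a methoxy group, a hydroxymethyl group and a sulfonamide group. N8 of the dimethylamine bears one hydrogen and two methyl groups. In the product, C5-N8 is a new bond and C5-Cl4 is lost, which leaves a positively charged nitrogen on the ring beside a chloride ion.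

How high should the barrier be? The forecaster reasoned that the step would leave a cation and a chloride with no proton transferred. Charge separation in the gas phase should therefore be costly. The forecaster thought the two ring nitrogens could take up negative charge, which should favour attack. It expected the methoxy group and the sulfonamide nitrogen to donate electrons into the ring and to make it less electrophilic. It also expected the hydrogen on N8 to lean toward the departing chlorine and to ease the charge separation.

How far should each bond have moved at the saddle point? The forecaster expected the bond from C5 to N8 to be close to formed. It reasoned that C5 should pyramidalize and that the bond to chlorine should stretch as chloride begins to leave.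

Now for what the calculation holds. Behind both energies and geometries stands the neural network potential OrbMol v2. Energies are gas-phase electronic energy, counted from the complex of the two partners.

How high is the climb to the saddle point? The attack on C5 faces a 24.7 kcal/mol barrier. The blind forecast of 30.0 kcal/mol for the barrier proved 5.3 kcal/mol too high. The start is one located arrangement of the partners, in one conformer, which need not be the lowest.

And how do the two sides of the step compare? The calculation arrives at a -18.9 kcal/mol reaction energy, between the minima at either end, the products lying together as an ion pair.

What do the forming bond and its neighbour look like at the transition state? GFN2-xTB yielded charges and Wiberg bond orders. For the forming bond, the optimised product has C5-N8 measuring 1.46 Å at the path's end, and the saddle point has C5-N8 measuring 1.77 Å at the saddle point. The forecast of 1.70 Å for C5-N8 proved 0.07 Å too short. The same saddle point gives this bond a C5-N8 bond order of 0.55.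

The remaining question concerns the bond to chlorine. The saddle point gives it a C5-Cl4 bond order of 0.78. The structures compare as C5-Cl4 at 1.74 Å at the reactant end and C5-Cl4 at 1.90 Å in the transition structure. The forecast of 2.20 Å for C5-Cl4 was 0.30 Å too long. The potential was trained to match ωB97M-V in def2-TZVPD. To agree with DFT on like steps, the energy of the saddle point was lowered by three tenths of a kcal/mol.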